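I look at the step as drawn: `F/[CH:4]=[CH:1]/[CH:5]=[CH2:9].C/[CH:7]=[CH:6]/C=O>>C[C@H:7]1[CH2:9][CH:5]=[CH:1][C@H:4](F)[C@@H:6]1C=O`. The forecaster thought of the class of the reaction at once. The step drawn here, read from left to right, is a Diels-Alder reaction.

I read the atoms next, one at a time. Fluorine is bonded to C4. The formyl group is bonded to C6. The methyl group is bonded to C7. C9 is a plain methylene end. Partner A is `[CH2:9]=[CH:5]/[CH:1]=[CH:4]/F`, which bears C1, C4, C5 and C9, and partner B is `C/[CH:7]=[CH:6]/C=O`, which bears C6 and C7. C4 and C9 are the two ends of the chain in partner A, and C1 and C5 are its inner carbons. Two bonds form, C9-C7 and C4-C6, and the product is a six-membered ring. C5-C1 rises to a double bond. C9-C5 drops to a single bond. C1-C4 drops to a single bond. C7-C6 drops to a single bond. That settles the drawing, and I commit to it.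

Next I retell what the forecaster reasoned from the drawings alone. The forecaster reasoned that the aldehyde would lower the acceptor orbital of partner B. It reasoned that the fluorine should raise the donor orbital of partner A a little. The forecaster argued that the fluorine should make C4 the more nucleophilic end, which is probably mistaken, since fluorine as a π donor favours the far end, C9. The forecaster mistakenly held that the aldehyde should make C6 the more electrophilic end, when that end is in fact the β carbon, C7. The methyl group on C7 should hold back the C9-C7 end. The forecaster concluded that C4-C6 would develop ahead of C9-C7. It expected C4-C6 to be the short forming bond at the transition state and C9-C7 the long one. The forecaster reasoned that the barrier should be that of a thermal step without catalysis between moderately matched partners. The methyl group should add to that barrier. The forecaster expected an early transition state, with the forming bonds still long and partner A only partly flattened.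

Now I turn to the calculation. I keep a fixed order: lengths, then bond orders, then energies. The path passes through an endo transition state, with the formyl group s-cis to the reacting C7-C6 double bond, and the reacting atoms form a ring of six atoms. The saddle point has a single imaginary frequency of 428i cm-1.

I take the bond at the methylene end. The optimised structure has a C9-C7 distance of 2.06 Å at the transition state. The forecast of 2.52 Å for C9-C7 was 0.46 Å too long. Now the bond at the fluorine end. Here the structure has a C4-C6 distance of 2.51 Å. The forecast of 2.12 Å for C4-C6 was 0.39 Å too short. For scale I go to the finished ring. There I read a C9-C7 distance of 1.54 Å at the product end of the path and a C4-C6 distance of 1.53 Å.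

I need a second measure. By bond order is meant the Wiberg bond order in the IAO basis, by charge the IAO charge, at B3LYP-D3(BJ)/def2-SVP. At the saddle point I read a bond order of 0.47 for C9-C7 at the transition state and a bond order of 0.22 for C4-C6. How far have the two new bonds come? C9-C7 has made 47% of its change in bond order. C4-C6 has made 22% of its change in bond order. On average the two forming bonds stand at 35% of their change in bond order. The blind forecast that the transition state would be early holds: the transition state is early.

I stay with this structure for the bonds that were already there. Along partner A I read a bond order of 1.37 for C5-C1 at the transition state, a bond order of 1.43 for C9-C5 and a bond order of 1.50 for C1-C4. On partner B I read a bond order of 1.39 for C7-C6.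

The motion through the saddle point is my next question. Of the stretching of the two forming bonds in the imaginary mode, C9-C7 makes up 79%. Along the path C9-C7 changes before C4-C6. The path runs in one stage.

Energies come last. Unless something else is named, an energy here is an electronic energy at ωB97M-V/def2-TZVP on geometries from B3LYP-D3(BJ)/def2-SVP in the gas phase and a barrier is counted from the separated molecules. For the step as a whole the calculation has a reaction energy of -42.5 kcal/mol at ωB97M-V/def2-TZVP//B3LYP-D3(BJ)/def2-SVP in the gas phase, in electronic energy, between the separate, relaxed molecules of the two sides. What does it cost to reach the saddle point? Each partner must distort, so I price them one at a time. I note 19.2 kcal/mol of electronic energy to distort partner A into its transition-state shape at B3LYP-D3(BJ)/def2-SVP in the gas phase. Next I note 13.4 kcal/mol of electronic energy to distort partner B into its transition-state shape at B3LYP-D3(BJ)/def2-SVP in the gas phase. Then comes an electronic interaction energy of -20.8 kcal/mol between the two distorted partners at the transition state at B3LYP-D3(BJ)/def2-SVP in the gas phase. The 19.2 kcal/mol of electronic energy to distort partner A, the 13.4 kcal/mol of electronic energy to distort partner B and the electronic interaction energy of -20.8 kcal/mol between them add up to the barrier of 11.8 kcal/mol in electronic energy above the separated molecules at B3LYP-D3(BJ)/def2-SVP in the gas phase. One number remains for me to write down. The height I want is an 18.8 kcal/mol barrier at ωB97M-V/def2-TZVP//B3LYP-D3(BJ)/def2-SVP in the gas phase, in electronic energy, above the separated molecules. The blind forecast of 20.5 kcal/mol for the barrier in electronic energy above the separated molecules at ωB97M-V/def2-TZVP//B3LYP-D3(BJ)/def2-SVP in the gas phase was 1.7 kcal/mol too high, which counts as a hit.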